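`F/[CH:8]=[CH:9]/[CH:5]=[CH2:2].CC(=O)OC[CH:4]=[O:7]`

Reading the drawn structures: the fluorine sits on C8 of the diene `[CH2:2]=[CH:5]/[CH:9]=[CH:8]/F`, and the other end of the four-carbon unit, C2, is a bare methylene. The aldehyde carbon C4 carries the group that varies, and O7 is its carbonyl oxygen. In `CC(=O)OC[CH:4]=[O:7]` that group is acetoxymethyl: a methylene on C4, then the ester oxygen, then the ester carbonyl. In `[O:7]=[CH:4]C1OCCO1` it is 1,3-dioxolan-2-yl: a carbon on C4 that bears two oxygens, inside a five-membered ring. The change sits directly on an atom that gains a bond.

C2-C4 and C8-O7 are the two bonds that form, closing the six-membered ring drawn in `CC(=O)OC[C@H:4]1[CH2:2][CH:5]=[CH:9][C@H:8](F)[O:7]1`. C5-C9 rises to a double bond, while C2-C5, C9-C8 and C4-O7 each drop to a single bond. The path studied for each member is exo, with the reacting atoms in a ring of six at the transition state.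

From these structures the forecaster reasoned that the comparison would come down to how strongly each group pulls electron density out of the carbon-oxygen double bond. A more electrophilic carbonyl carbon should speed the reaction with the diene. Two oxygens on the carbon one bond from C4 should pull strongly and should lower the aldehyde's empty orbital. The acetoxymethyl group should pull more weakly, with a methylene in between and only one close oxygen. The forecaster expected the 1,3-dioxolan-2-yl member to have the lower barrier and also guessed the size of the gap.

Energy convention for these notes: unless something else is named, barriers are counted from the separated molecules and given in electronic energy, in the gas phase, at ωB97M-V/def2-TZVP//B3LYP-D3(BJ)/def2-SVP. On the order of the two barriers, the blind forecast that the 1,3-dioxolan-2-yl member would have the lower barrier holds: the barrier in electronic energy above the separated molecules at ωB97M-V/def2-TZVP//B3LYP-D3(BJ)/def2-SVP in the gas phase for the acetoxymethyl member, 21.0 kcal/mol, is higher than that for the 1,3-dioxolan-2-yl member, 16.1 kcal/mol. The blind forecast of 1.5 kcal/mol for the gap by which the 1,3-dioxolan-2-yl member would lie below the other, both barriers taken in electronic energy above the separated molecules at ωB97M-V/def2-TZVP//B3LYP-D3(BJ)/def2-SVP in the gas phase, came out 3.4 kcal/mol too small. Read straight across the pair, the barrier in electronic energy above the separated molecules at ωB97M-V/def2-TZVP//B3LYP-D3(BJ)/def2-SVP in the gas phase of the 1,3-dioxolan-2-yl member lies 4.9 kcal/mol below that of the acetoxymethyl member.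

Now the transition states. By bond order is meant the Wiberg bond order in the IAO basis, at B3LYP-D3(BJ)/def2-SVP. Start at the changed carbon, with the forming bond C2-C4: C2-C4 at the transition state of the 1,3-dioxolan-2-yl member, 2.08 Å, is longer than that bond at the transition state of the acetoxymethyl member, 2.04 Å. Then C8-O7, at the fluorine-bearing carbon, and the overall progress of the bonds: the two members are about the same in the C8-O7 distance, the mean share of their change in bond order that the two forming bonds have made and the synchronicity, all at the transition state. Looking inside one transition state, at the transition state of the acetoxymethyl member, C8-O7 is less advanced than C2-C4. As for position along the path, the transition state is early in both members.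

On the product side, the reaction energy in electronic energy between the separate, relaxed molecules of the two sides at ωB97M-V/def2-TZVP//B3LYP-D3(BJ)/def2-SVP in the gas phase for the 1,3-dioxolan-2-yl member, -41.2 kcal/mol, is lower than that for the acetoxymethyl member, -37.4 kcal/mol. One last check on the two barriers: the barrier in electronic energy above the separated molecules at B3LYP-D3(BJ)/def2-SVP in the gas phase for the 1,3-dioxolan-2-yl member, 9.7 kcal/mol, is lower than that for the acetoxymethyl member, 14.2 kcal/mol.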